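In the step `CCC[C:6]1=[C:5](C)[CH2:3][N:8]=[N:4][CH2:2]1>>CCC[C:6]([C:5](C)=[CH2:3])=[CH2:2].[N:8]#[N:4]`, a methyl group stands on C5 and a propyl chain on C6, the two carbons of the ring's carbon-carbon double bond. As drawn, from left to right, this step is a retro-Diels-Alder loss of dinitrogen from a 3,6-dihydropyridazine to a diene. The reactant `CCC[C:6]1=[C:5](C)[CH2:3][N:8]=[N:4][CH2:2]1` is a six-membered ring of four carbons and two nitrogens, with a second double bond, N4-N8, between the two nitrogens. C2 and C3 are methylene carbons, each with two hydrogens; C2 is bonded to N4 and C3 to N8. N4 and N8 bear no substituent. The groups on C5 and C6 differ, so C2-N4 and C3-N8 are not equivalent as drawn. These two carbon-nitrogen bonds are the ones that break, and with both gone the ring is open. Two molecules stand on the product side: the diene `[CH2:3]=[C:5](C)[C:6](=[CH2:2])CCC` and dinitrogen `[N:8]#[N:4]`. The four ring carbons end up in the diene and the two ring nitrogens in dinitrogen. No bond joins two atoms that were unbonded in the reactant. C3-C5 rises to a double bond, C6-C2 rises to a double bond, and C5-C6 drops to a single bond. N4-N8 rises to a triple bond. Throughout this class one molecule becomes two; a single level serves throughout, B3LYP-D3(BJ)/def2-SVP in the gas phase, for geometries and harmonic frequencies too; both reaction energies are differences between the separate, relaxed molecules of the two sides, product side less reactant side; each species counts as an ideal gas at 1 atm, 298.15 K. The electronic reaction energy of this step, -29.3 kcal/mol, becomes -44.0 kcal/mol in free energy: the correction amounts to -14.7 kcal/mol. One molecule ends as two, so vibration has turned into free motion: the entropy term alone comes to -12.3 kcal/mol; the rest of the correction, -2.4 kcal/mol, is zero-point energy and thermal enthalpy. Taking every class together, over 8,144 computed steps in which one molecule becomes two, none larger than 24 non-hydrogen atoms, the median correction is -15.1 kcal/mol, four in five from -17.1 kcal/mol to -13.3 kcal/mol; for a step whose class is not counted, that gives: electronic reaction energy less 15.1 kcal/mol, margin 2.0 kcal/mol. That margin comes from the steps counted, most of which lose a small molecule, and does not hold for every class: many steps that split a molecule take off about 18 kcal/mol. For the 345 steps counted in this class alone the correction has a median of -14.8 kcal/mol and spans -15.4 kcal/mol to -14.1 kcal/mol in four cases of five; the step told here stands inside that range. The class's rule gives a further step's reaction energy in free energy as its electronic reaction energy less 14.8 kcal/mol, give or take 0.7 kcal/mol (how far that range reaches from its median); neither margin says how accurate a reaction energy is at this level: each measures the spread of the correction. Here the rule by the count of molecules yields -44.4 kcal/mol and the calculation -44.0 kcal/mol: a gap of 0.4 kcal/mol, inside that rule's margin of 2.0 kcal/mol. With the class known, -29.3 kcal/mol less 14.8 kcal/mol comes to -44.1 kcal/mol, which leaves 0.1 kcal/mol to the computed -44.0 kcal/mol, inside the class's margin of 0.7 kcal/mol; on this step the class's rule is the closer of the two. B3LYP-D3(BJ)/def2-SVP puts this step's electronic reaction energy too high: on the same geometries ωB97M-V/def2-TZVP gives -35.1 kcal/mol.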